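`C[C:5]([CH3:8])=[CH:6]/[C:4](C)=[N:3]/c1cccc(Cl)c1>>C[C:5](=[CH2:8])/[CH:6]=[C:4](/C)[NH:3]c1cccc(Cl)c1`

`CCC/[N:3]=[C:4](\C)[CH:6]=[C:5](C)[CH3:8]>>CCC[NH:3]/[C:4](C)=[CH:6]\[C:5](C)=[CH2:8]`

The two reactions drawn here belong to one class: read from left to right, each is a [1,5] sigmatropic shift of hydrogen from a methyl group, cis to the imine carbon and facing the lone pair of nitrogen, to the nitrogen of a 1-azadiene, giving a dienamine.

Same in the 3-chlorophenyl member and the propyl member: the reacting chain N3, C4, C6, C5, C8, with its methyl groups. Each reactant is an azadiene, with a double bond between C4 and N3, another between C5 and C6, and the single bond C6-C4 joining them. C4 carries a methyl group. C5 carries a methyl group that stays a spectator, plus C8, the methyl carbon that holds H8.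

Bond changes, written once for both: H8-C8 breaks and H8-N3 forms. Along the chain, C8-C5 rises to a double bond, C5-C6 drops to a single bond, C6-C4 rises to a double bond, and C4-N3 drops to a single bond.

Each product is a dienamine: N3 holds the former H8 and a single bond to C4, C4 is double-bonded to C6, and C8 is now a methylene end double-bonded to C5.

The one group that changes sits directly on N3, an atom that gains a bond. In the 3-chlorophenyl member, N3 carries a phenyl ring through one ring carbon, with chlorine meta to that carbon. In the propyl member, N3 carries a straight three-carbon chain through its end carbon.

The level B3LYP-D3(BJ)/def2-SVP and the gas phase apply to every barrier here; both members' barriers are counted from the reactant at its lowest located minimum; gaps of 1.0 kcal/mol or less are left uncalled; each structure is optimised at B3LYP-D3(BJ)/def2-SVP, and the harmonic frequencies are computed on it at the same level; for the free energies every molecule counts as an ideal gas at 1 atm and 298.15 K.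

The 3-chlorophenyl member's barrier stands at 24.8 kcal/mol and the propyl member's at 23.6 kcal/mol in electronic energy; between the two lies a gap of 1.2 kcal/mol, the propyl member being the lower.

In free energy the barrier is 23.0 kcal/mol for the 3-chlorophenyl member and 22.3 kcal/mol for the propyl member; at 0.7 kcal/mol apart the two are too close to call.

Going from electronic energy to free energy, the barrier of the 3-chlorophenyl member moves by -1.8 kcal/mol, that of the propyl member by -1.3 kcal/mol; the gap, the propyl member's barrier less the 3-chlorophenyl member's, goes from -1.2 kcal/mol to -0.7 kcal/mol: a move of 0.5 kcal/mol.

Taking the counted pairs of the class together, 188 pairs of 146 reactions, a barrier's move has a median size of 1.9 kcal/mol, a gap's move one of 0.3 kcal/mol, and eight of ten gaps move by no more than 0.7 kcal/mol; 106 of the pairs have a gap that is called in electronic energy: in free energy the order is kept in 91 of these, turned round in none and too close to call in 15; this pair is one of those counted.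

With a further pair of the class in view, the gap in free energy is usually found within 0.7 kcal/mol of the gap in electronic energy; a barrier by itself moves by 1.9 kcal/mol in the median, at least twice as far as a gap (0.3 kcal/mol); these numbers leave aside how near the harmonic treatment comes to the truth.

This pair's own move of the gap, 0.5 kcal/mol, lies within the 0.7 kcal/mol that covers eight cases of ten; the order of the two is called in electronic energy and too close to call in free energy.

How often such an estimate holds was counted on some computed cases of the class; for further cases it may hold less often.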